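`O=[N+]([O-])c1ccc([C:4]([S:5][CH2:9][CH:2]=[CH2:6])=[CH2:3])cc1`

What happens to the atoms of this sulfide when the allyl group moves from sulfur to carbon?

Start with the ring of atoms in which the bonds change, and take your time reading it off: C3, C4, S5, C9, C2 and C6, six atoms in all. Here is the reaction as drawn: `O=[N+]([O-])c1ccc([C:4]([S:5][CH2:9][CH:2]=[CH2:6])=[CH2:3])cc1>>O=[N+]([O-])c1ccc([C:4](=[S:5])[CH2:3][CH2:6][CH:2]=[CH2:9])cc1`. As drawn, from left to right, this step is a Claisen-type [3,3]-sigmatropic rearrangement of an allyl vinyl or allyl aryl ether, sulfide or amine.

On the left, C4 carries three things: the nitrophenyl ring, S5, and a double bond to the methylene carbon C3. S5 links C4 to C9, and C9 leads through C2 to the terminal carbon C6, with C2 and C6 joined by a double bond. So the chain of six atoms has two open ends, C3 and C6, each at a double bond. On the right, those two ends are bonded to each other, and sulfur stays on C4 alone.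

Now go through the changes as drawn. C3-C6 forms and S5-C9 breaks. Around them the double bonds shift: C4-S5 rises to a double bond and C9-C2 rises to a double bond, while C3-C4 drops to a single bond and C2-C6 drops to a single bond.

We need two conventions for walking the path. Energies are given in electronic energy at B3LYP-D3(BJ)/def2-SVP in the gas phase and a barrier is counted from the minimum at the reactant end of the path, unless something else is named. Also, by bond order is meant the Wiberg bond order in the IAO basis.

Look at the pair C3 and C6 and at S5-C9: at 1% of the stretch of the path in which the bonds change, the electronic energy at B3LYP-D3(BJ)/def2-SVP in the gas phase is 8.7 kcal/mol above the minimum at the reactant end of the path, with C3-C6 at 2.84 Å (bond order 0.03), S5-C9 at 1.93 Å (0.88).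

How high does the path go? The calculation finds a barrier of 22.4 kcal/mol at B3LYP-D3(BJ)/def2-SVP in the gas phase, in electronic energy, above the minimum at the reactant end of the path. Beside it stands a barrier of 30.2 kcal/mol at ωB97M-V/def2-TZVP//B3LYP-D3(BJ)/def2-SVP in the gas phase, in electronic energy, above the minimum at the reactant end of the path.

Where does the transition state lie? 51% of the stretch of the path in which the bonds change lies before the transition state.

And how far has the bond change gone at the transition state? At the transition state the two forming and breaking bonds stand, on average, at 48% of their change in bond order; under 40% counts as early and over 60% as late, so it is central; the per cent of the stretch measures something else, the place on the way.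

At the saddle point, the six atoms of the ring lie roughly as in the boat form of cyclohexane, not as in its chair form. The path runs in one stage.

Look once more at C3-C6 and S5-C9: at 97% of the stretch of the path in which the bonds change, the electronic energy at B3LYP-D3(BJ)/def2-SVP in the gas phase is 5.5 kcal/mol above the minimum at the reactant end of the path, with C3-C6 at 1.61 Å (bond order 0.92), S5-C9 at 2.81 Å (0.05). The point at 97% of that stretch is not the path's end: its energy stands 10.4 kcal/mol above the minimum at the product end of the path. The calculation gives a -4.9 kcal/mol reaction energy at B3LYP-D3(BJ)/def2-SVP in the gas phase, in electronic energy, between the minima at the two ends of the path.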